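In `C[N+:4](C)([O-:5])[CH2:2][C:7]#[C:9]C1CC1>>C[N:4](C)[O:5][C:9](C1CC1)=[C:7]=[CH2:2]`, C9-O5 has to form and C2-N4 has to break. As drawn, from left to right, this step is a [2,3] shift of propargylamine N-oxides to O-allenyl hydroxylamines.

What can be read off the drawing? On the left, N4 carries the positive formal charge and O5 the negative one, and C2 is a methylene joined to the alkyne carbon C7. On the right, both formal charges are gone, O5 is bonded to both N4 and C9, and C9 keeps its three-membered carbon ring. C7-C2 rises to a double bond, and C9-C7, triple as drawn on the left, is double as drawn on the right.

That leaves the questions the drawing cannot settle. How high is the saddle point between these two minima? How much does that height depend on the level of theory? What does each level say of the step as a whole?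

Before any barrier is trusted, the reader needs to know where the structures come from. The saddle point and the minima on both sides were optimised at B3LYP-D3(BJ)/def2-SVP, and each other level is a single point on those structures. Here the level is B3LYP-D3(BJ)/def2-SVP in the gas phase, energies are told in electronic energy and a barrier is measured from the reactant at its lowest located minimum, save where something else is named. For the height itself, the calculation finds a barrier of 14.1 kcal/mol above the reactant at its lowest located minimum, in electronic energy at B3LYP-D3(BJ)/def2-SVP in the gas phase. Does a second basis set leave that number untouched? The single point on the same structures has a barrier of 15.3 kcal/mol above the reactant at its lowest located minimum, in electronic energy at B3LYP-D3(BJ)/6-31G(d)//B3LYP-D3(BJ)/def2-SVP in the gas phase. And another functional? The next single point brings a barrier of 20.2 kcal/mol above the reactant at its lowest located minimum, in electronic energy at ωB97X-D/def2-SVP//B3LYP-D3(BJ)/def2-SVP in the gas phase. The last of the levels has a barrier of 24.4 kcal/mol above the reactant at its lowest located minimum, in electronic energy at ωB97M-V/def2-TZVP//B3LYP-D3(BJ)/def2-SVP in the gas phase.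

Now the reaction energies. On the optimised structures, the computed value is a reaction energy of -18.4 kcal/mol between the reactant and the product, each at its lowest located minimum, in electronic energy at B3LYP-D3(BJ)/def2-SVP in the gas phase. The first single point brings a reaction energy of -16.6 kcal/mol between the reactant and the product, each at its lowest located minimum, in electronic energy at B3LYP-D3(BJ)/6-31G(d)//B3LYP-D3(BJ)/def2-SVP in the gas phase. The second brings a reaction energy of -18.1 kcal/mol between the reactant and the product, each at its lowest located minimum, in electronic energy at ωB97X-D/def2-SVP//B3LYP-D3(BJ)/def2-SVP in the gas phase. The third brings a reaction energy of -12.8 kcal/mol between the reactant and the product, each at its lowest located minimum, in electronic energy at ωB97M-V/def2-TZVP//B3LYP-D3(BJ)/def2-SVP in the gas phase.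

How wide is each gap in the barrier, level by level, measured against the level of the geometry? Going from B3LYP-D3(BJ)/def2-SVP to B3LYP-D3(BJ)/6-31G(d)//B3LYP-D3(BJ)/def2-SVP, in electronic energy in the gas phase, raises the barrier, counted from the reactant at its lowest located minimum, by 1.2 kcal/mol. Next in line, going from B3LYP-D3(BJ)/def2-SVP to ωB97X-D/def2-SVP//B3LYP-D3(BJ)/def2-SVP, in electronic energy in the gas phase, raises the barrier, counted from the reactant at its lowest located minimum, by 6.1 kcal/mol. Finally, going from B3LYP-D3(BJ)/def2-SVP to ωB97M-V/def2-TZVP//B3LYP-D3(BJ)/def2-SVP, in electronic energy in the gas phase, raises the barrier, counted from the reactant at its lowest located minimum, by 10.3 kcal/mol.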